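Groups at the reacting atoms, read off the drawing of `C1OC[CH:8]1[CH2:9][CH2:6][OH:1]>>C1OC[C:8]1=[CH2:9].[H][H].[O:1]=[CH2:6]`: O1 carries H1 as a hydroxyl group on the methylene carbon C6, and the ring carbon C8 carries H8. A hydrogen-hydrogen bond forms, a carbon-carbon bond breaks, a carbon-hydrogen bond breaks, a hydrogen-oxygen bond breaks, a carbon-carbon single bond becomes a double bond and a carbon-oxygen single bond becomes a double bond: this pattern the step shares with the other members of its class, steps that start from one molecule, all from two public data sets, all recomputed alike. The class takes in which changing bonds share an atom and leaves out all else in a structure; in size the members go up to 8 non-hydrogen atoms.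

The reactant, `[OH:1][CH2:6][CH2:9][CH:8]1COC1`, is an alcohol on a two-carbon chain: O1 sits on C6, C6 on C9, and C9 on C8. C6 and C9 each carry two hydrogens. C8 belongs to an oxetane ring of four atoms, three carbons and one oxygen, with the ring oxygen across from C8 and a ring methylene carbon on either side of it. The two hydrogens that react stand at opposite ends of the chain, one on oxygen and one on carbon. Three bonds break: O1-H1, C8-H8 and C6-C9. H1-H8 forms. O1-C6 rises to a double bond, and C9-C8 rises to a double bond. At the saddle point the reacting atoms form a ring of six atoms, running O1, C6, C9, C8, H8, H1. One molecule gives three: dihydrogen, `[H][H]`; formaldehyde, `[CH2:6]=[O:1]`, with C6 as its carbon; and `[CH2:9]=[C:8]1COC1`, whose C8 now bears a terminal methylene group, C9, in place of the chain.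

Barriers from the minimum at the reactant end of the path, in electronic energy, in the gas phase, on geometries optimised at B3LYP-D3(BJ)/def2-SVP. Between M06-2X/def2-TZVP and ωB97M-V/def2-TZVP this step's barrier moves by +0.2 kcal/mol: from 94.0 kcal/mol to 94.2 kcal/mol. Its class, 42 steps computed alike, has a median of +0.2 kcal/mol for that change, with eight of ten from -1.0 kcal/mol to +0.6 kcal/mol: this step lies inside that span. The class's median move is small, +0.2 kcal/mol, so it is the allowance that counts; take the barrier at M06-2X/def2-TZVP of a next step computed alike and add the median of its class; the barrier at ωB97M-V/def2-TZVP should lie within 1.2 kcal/mol of that: of the steps counted, eight of ten or more bear that out. If nothing is added, this step's barrier at M06-2X/def2-TZVP is 0.2 kcal/mol off the one at ωB97M-V/def2-TZVP; once the median is added the distance is 0.0 kcal/mol (the sum: 94.2 kcal/mol): within the allowance. This step belongs to the 42 steps counted.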